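`CC(C)/[CH:7]=[S+:1]/[O-:2].CC(=O)OCC[C:9]#[CH:4]`

The ring to watch holds five reacting atoms at the transition state, C7, S1, O2, C4 and C9, and they come from this reaction: `CC(C)/[CH:7]=[S+:1]/[O-:2].CC(=O)OCC[C:9]#[CH:4]>>CC(=O)OCC[C:9]1=[CH:4][O:2][S:1][C@@H:7]1C(C)C`. On the left stands the sulfine `CC(C)/[CH:7]=[S+:1]/[O-:2]`. Its C7 carries an isopropyl group and one hydrogen and is double-bonded to S1, S1 bears a formal plus charge, and O2, singly bonded to S1, bears a formal minus charge. So C7, S1 and O2 make a chain of three atoms, and its two ends are C7 and O2. The other molecule, `[CH:4]#[C:9]CCOC(C)=O`, is a terminal alkyne. C4 is the end carbon with its one hydrogen, C9 is triple-bonded to C4, and C9 carries a two-carbon chain that ends in the acetate ester. The ester group lies outside the bond changes and comes along as a side chain. The drawing joins C7 to C9 and O2 to C4, which puts the chain-bearing alkyne carbon next to the isopropyl-bearing carbon and the end carbon next to oxygen. Two bonds form, C7-C9 and O2-C4. C7-S1 drops to a single bond, and C9-C4 drops to a double bond. The product `CC(=O)OCC[C:9]1=[CH:4][O:2][S:1][C@@H:7]1C(C)C` is a five-membered ring of C7, S1, O2, C4 and C9. S1 and O2 are still bonded to each other and carry no formal charge in it. The one double bond of the ring runs between C9 and C4, with the ester chain on C9 and the hydrogen on C4, and C7 is a stereocentre holding the isopropyl group. How high is the barrier to closing this ring? Energies are electronic, at B3LYP-D3(BJ)/def2-SVP; the barrier is counted from the complex of the two partners; each number in a solvent rests on single points at the gas-phase geometries and is set against the gas phase; 0.5 kcal/mol or less counts as about the same. The calculation finds a barrier of 21.8 kcal/mol in the gas phase for the closure of this ring. Acetonitrile raises the barrier by 0.4 kcal/mol in the conductor-like model and leaves it unchanged to the tenth of a kcal/mol in SMD: both count as about the same as in the gas phase. Toluene raises the barrier by 0.2 kcal/mol in the conductor-like model and lowers it by 0.4 kcal/mol in SMD: both count as about the same as in the gas phase. Between the two solvents in the conductor-like model the barrier differs by 0.2 kcal/mol, which counts as about the same. The charges are IAO charges. The labelled atoms are C7, S1 and O2 of the sulfine and C9 and C4 of the alkyne: at them C7-C9 and O2-C4 form, C7-S1 drops to a single bond, C9-C4 drops to a double bond, and S1-O2 is drawn single on both sides. At the transition state the labelled atoms bear 0.44 e less charge, signs aside, than at the reactant end of the path. In every 100 steps computed alike whose labelled atoms bear over 0.10 e less charge, signs aside, at the transition state, acetonitrile in the conductor-like model lowers the barrier in 31, raises it in 34 and leaves it about the same in 35: this step belongs to the 35 with about the same barrier; in SMD acetonitrile leaves this step's barrier about the same.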